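Start with what sits where on the two partners as drawn. The diene `C/[CH:1]=[CH:3]/[CH:4]=[CH2:2]` has a methyl group on C1, C3 and C4 each carry one hydrogen, and C2 is a plain methylene end. The aldehyde `c1coc([CH:9]=[O:7])n1` has an oxazole ring on the carbonyl carbon C9, joined through the ring carbon that stands between the ring nitrogen and the ring oxygen, and O7 is the carbonyl oxygen.

These two can join with the ends of the diene either way round. One way is the ortho connection, drawn here: `C/[CH:1]=[CH:3]/[CH:4]=[CH2:2].c1coc([CH:9]=[O:7])n1>>C[C@H:1]1[CH:3]=[CH:4][CH2:2][O:7][C@H:9]1c1ncco1`. C1-C9 and C2-O7 form, and a six-membered ring with one oxygen in it closes. The other way is the meta connection, drawn here: `C/[CH:1]=[CH:3]/[CH:4]=[CH2:2].c1coc([CH:9]=[O:7])n1>>C[C@@H:1]1[CH:3]=[CH:4][CH2:2][C@@H:9](c2ncco2)[O:7]1`. C2-C9 and C1-O7 form. In both connections C9-O7, C1-C3 and C2-C4 drop to single bonds and C3-C4 gains double-bond character. Each connection comes as an endo and an exo path, four paths from the same start. The endo ortho path ends at `C[C@H]1C=CCO[C@H]1c1ncco1`, the exo meta path at `C[C@@H]1C=CC[C@@H](c2ncco2)O1`, the exo ortho path at `C[C@@H]1C=CCO[C@H]1c1ncco1` and the endo meta path at `C[C@H]1C=CC[C@@H](c2ncco2)O1`.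

The forecaster reasoned that the methyl group on C1 would push the largest occupied-orbital amplitude of the diene onto C2. It reasoned that the accepting orbital of the aldehyde would be concentrated on C9 and not on O7. The forecaster expected that the contact between C2 and C9 would give the main stabilisation, and that the meta paths would lie below the ortho paths. It reasoned that the ortho paths would put the oxazole-bearing carbon onto the methyl-bearing C1, which would count against them. The forecaster pictured the flat oxazole ring lying under the diene on the endo paths, and it reasoned that this contact would lower the energy. The forecaster judged that the barriers would rise in the order endo meta, exo meta, endo ortho, exo ortho.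

Unless something else is named, barriers are counted from the separated molecules and given in electronic energy, in the gas phase, at ωB97M-V/def2-TZVP//B3LYP-D3(BJ)/def2-SVP. On the ordering of the four, the blind forecast that the barriers would rise in the order the endo meta path, the exo meta path, the endo ortho path and the exo ortho path holds: in rising order of the barrier in electronic energy above the separated molecules at ωB97M-V/def2-TZVP//B3LYP-D3(BJ)/def2-SVP in the gas phase: the endo meta path, 19.2 kcal/mol; the exo meta path, 21.2 kcal/mol; the endo ortho path, 22.4 kcal/mol; the exo ortho path, 23.7 kcal/mol.

How far have the two new bonds come at each transition state? Bond orders are Wiberg bond orders in the IAO basis, at B3LYP-D3(BJ)/def2-SVP. On the endo ortho path the optimised structure has 2.11 Å for C1-C9 and 1.94 Å for C2-O7 at the transition state of the endo ortho path, and the two forming bonds have made 43% of their change in bond order on average. The exo meta path shows 2.16 Å for C2-C9 and 1.96 Å for C1-O7 at the transition state of the exo meta path, and the two forming bonds have made 41% of their change in bond order on average. In that structure, C2-C9 and C1-O7 are about equally far along at the transition state of the exo meta path. The exo ortho path comes with 2.19 Å for C1-C9 and 1.90 Å for C2-O7 at the transition state of the exo ortho path, and the two forming bonds have made 43% of their change in bond order on average. The endo meta path has 2.05 Å for C2-C9 and 2.01 Å for C1-O7 at the transition state of the endo meta path, and the two forming bonds have made 42% of their change in bond order on average. Placed along the path, the transition state is central in all four paths.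

How evenly are the two new bonds being made in each of these structures? In rising order of the synchronicity at the transition state: the endo meta path, 0.89, and the exo ortho path, 0.93, about the same; the exo meta path, 0.99, and the endo ortho path, 1.00, about the same.

Now put the two meta paths next to each other: the barrier in electronic energy above the separated molecules at ωB97M-V/def2-TZVP//B3LYP-D3(BJ)/def2-SVP in the gas phase of the endo meta path lies 2.0 kcal/mol below that of the exo meta path. Between this pair, the endo meta path is favoured over the exo meta path, of the paths computed. Staying with the two endo paths, the barrier in electronic energy above the separated molecules at ωB97M-V/def2-TZVP//B3LYP-D3(BJ)/def2-SVP in the gas phase of the endo ortho path lies 3.2 kcal/mol above that of the endo meta path. The four paths as a group show a range of 4.5 kcal/mol between the lowest and the highest value of the barrier in electronic energy above the separated molecules at ωB97M-V/def2-TZVP//B3LYP-D3(BJ)/def2-SVP in the gas phase in the series.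

The same four transition states carry a second set of barrier figures. The endo meta path has a barrier of 15.2 kcal/mol in electronic energy above the separated molecules at B3LYP-D3(BJ)/def2-SVP in the gas phase on the endo meta path. The exo meta path has a barrier of 16.2 kcal/mol in electronic energy above the separated molecules at B3LYP-D3(BJ)/def2-SVP in the gas phase on the exo meta path. The endo ortho path has a barrier of 17.4 kcal/mol in electronic energy above the separated molecules at B3LYP-D3(BJ)/def2-SVP in the gas phase on the endo ortho path. The exo ortho path has a barrier of 17.9 kcal/mol in electronic energy above the separated molecules at B3LYP-D3(BJ)/def2-SVP in the gas phase on the exo ortho path.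

Turning to the four products, in rising order of the reaction energy in electronic energy between the separate, relaxed molecules of the two sides at ωB97M-V/def2-TZVP//B3LYP-D3(BJ)/def2-SVP in the gas phase: the endo meta path, -29.5 kcal/mol, and the exo meta path, -29.3 kcal/mol, about the same; the exo ortho path, -26.6 kcal/mol; the endo ortho path, -25.2 kcal/mol.

Does the reaction energy go along with the barrier here?

Among the four paths, in four of the five pairs that differ in both, the lower barrier in electronic energy above the separated molecules at ωB97M-V/def2-TZVP//B3LYP-D3(BJ)/def2-SVP in the gas phase goes with the lower reaction energy between the separate, relaxed molecules of the two sides, in the other one with the higher; in one further pair the barrier differs though the reaction energy does not.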